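Start at the reactant end, with nothing but what is drawn. One partner is `C/[N+:3]([O-:1])=[CH:4]/c1ccccc1Cl`. N3 carries a methyl group, a formal positive charge, the oxygen O1 with its formal negative charge, and a double bond to C4; C4 bears one hydrogen and a chlorophenyl ring, its chlorine ortho to C4. The other partner is `FC(F)(F)[C:9]#[CH:5]`. There C9, which bears the trifluoromethyl group, is joined by a triple bond to C5, a terminal carbon with one hydrogen. The product is `C[N:3]1[O:1][C:9](C(F)(F)F)=[CH:5][C@H:4]1c1ccccc1Cl`.

What does the drawing commit us to? The product ring has five atoms: N3, O1, C9, C5 and C4. Two bonds form, C4-C5 and O1-C9. O1 thus ends up on the carbon with the trifluoromethyl group, and C4 on the terminal carbon. C4-N3 drops to a single bond, and C5-C9, triple in the partner, is a double bond in the ring. C4 keeps its hydrogen and its chlorophenyl ring and is a stereocentre in the product.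

That is bookkeeping, and a sceptic wants more. Four things have to be known, and the drawing settles none of them. How high is the barrier? Where on the path does the transition state lie? Do C4-C5 and O1-C9 change together or one after the other? And how many stages does the path have?

Any number needs its terms fixed. For the energies, the level is B3LYP-D3(BJ)/def2-SVP in the gas phase and the energies are given in electronic energy, unless something else is named; a barrier is counted from the complex of the two partners. For the bonds, the bond orders are of Wiberg's kind, in the IAO basis.

What has to be watched is the pair of contacts, C4 to C5 and O1 to C9, and the energy that goes with them. In the calculation, at 24% of the stretch of the path in which the bonds change the electronic energy at B3LYP-D3(BJ)/def2-SVP in the gas phase is 10.5 kcal/mol above the complex of the two partners, with C4-C5 at 2.43 Å (bond order 0.14), O1-C9 at 2.23 Å (0.16).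

The next thing to look for is the top of the climb. Where is it? The transition state lies at 43% of the stretch of the path in which the bonds change. And how high is it? The transition state carries a 13.6 kcal/mol barrier in electronic energy above the complex of the two partners at B3LYP-D3(BJ)/def2-SVP in the gas phase. A sceptic asks for a second level, and that one gives a 14.7 kcal/mol barrier in electronic energy above the complex of the two partners at ωB97M-V/def2-TZVP//B3LYP-D3(BJ)/def2-SVP in the gas phase. A place on the path is one measure; the state of the bonds is another. Judged by how far the bond changes have come, the transition state is early.

Now the order of the two new bonds. For each of them, the thing to ask is where on the path its change reaches the midway mark. C4-C5 reaches half of its change at 54% of the stretch of the path in which the bonds change, and O1-C9 reaches half of its change at 58% of that stretch.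

And the number of stages? The path has a single stage.

One check remains, at the product end: are the two contacts bonds of the five-membered ring yet, and where does the energy stand? There, at 98% of the stretch of the path in which the bonds change the electronic energy at B3LYP-D3(BJ)/def2-SVP in the gas phase is 28.4 kcal/mol below the complex of the two partners, with C4-C5 at 1.59 Å (bond order 0.94), O1-C9 at 1.43 Å (0.98).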